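A student asks: when this ring loses carbon monoxide, which dienes can form, and how high is the barrier on each route?

Let us begin with the drawing, `C[C@H:7]1[CH:4]=[C:2](c2cccc(C#N)c2)[CH2:3][C:1]1=[O:5]`, a ring of five atoms. C1 is the ketone carbon and carries O5. On one side of it stands C3, a plain methylene carbon. On the other side stands C7, which carries a methyl group and one hydrogen. C3 is joined to C2, and C2 bears the phenyl ring with its cyano group. C2 is double-bonded to C4, and C4, with its one hydrogen, closes the ring back to C7. So the methyl group sits on one neighbour of C1, and the aryl group sits one atom beyond the other neighbour.

Now read the changes off the drawing. C7-C1 breaks and C3-C1 breaks. C1 leaves with O5 as carbon monoxide, `[C-]#[O+]`, and C1-O5 rises to a triple bond. In the chain that stays, C7-C4 rises to a double bond, C2-C3 rises to a double bond, and C4-C2 drops to a single bond. That chain is a diene running C3, C2, C4, C7.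

The two routes share all of these bond changes. They part at the C7-C4 double bond, which can come out in either of two arrangements. One route is the Z-alkene path, `C[C@H:7]1[CH:4]=[C:2](c2cccc(C#N)c2)[CH2:3][C:1]1=[O:5]>>C/[CH:7]=[CH:4]\[C:2](c1cccc(C#N)c1)=[CH2:3].[C-:1]#[O+:5]`, ending in `C=C(/C=C\C)c1cccc(C#N)c1`. The other is the E-alkene path, `C[C@H:7]1[CH:4]=[C:2](c2cccc(C#N)c2)[CH2:3][C:1]1=[O:5]>>C/[CH:7]=[CH:4]/[C:2](c1cccc(C#N)c1)=[CH2:3].[C-:1]#[O+:5]`, ending in `C=C(/C=C/C)c1cccc(C#N)c1`.

What could tell the two apart? The forecaster reasoned that the methyl group on C7 would turn either outward or inward as the ring opened. The forecaster reasoned that outward turning would carry the methyl group away from everything and give the E-alkene. It reasoned that inward turning would give the Z-alkene, but mistakenly thought that this would swing the methyl group toward the hydrogen on C4 and the aryl group on C2; in fact the methyl group swings away from that hydrogen and toward C3. The forecaster thought that the transition state would already feel much of the contact it had supposed. The forecaster expected that the E-alkene path would have the lower barrier, and that the gap would be what a methyl group forced inward should bring.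

Barriers are counted from the reactant at its lowest located minimum; unless something else is named they are given in electronic energy, in the gas phase, at ωB97M-V/def2-TZVP//B3LYP-D3(BJ)/def2-SVP. For the two barriers, the blind forecast that the E-alkene path would have the lower barrier holds: the barrier in electronic energy above the reactant at its lowest located minimum at ωB97M-V/def2-TZVP//B3LYP-D3(BJ)/def2-SVP in the gas phase on the Z-alkene path, 59.8 kcal/mol, is higher than that on the E-alkene path, 54.4 kcal/mol. The blind forecast of 3.5 kcal/mol for the gap by which the E-alkene path would lie below the other, both barriers taken in electronic energy above the reactant at its lowest located minimum at ωB97M-V/def2-TZVP//B3LYP-D3(BJ)/def2-SVP in the gas phase, came out 1.9 kcal/mol too small, which counts as a hit.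

Now walk each route up to its top. The bond orders are of Wiberg's kind, in the IAO basis, at B3LYP-D3(BJ)/def2-SVP. The Z-alkene path reaches its transition state with 2.13 Å for C7-C1 and 2.16 Å for C3-C1 at the Z-alkene transition state and a synchronicity of 1.00 at the Z-alkene transition state. At the Z-alkene transition state, C3-C1 and C7-C1 are about equally far along, and the two breaking bonds have made 60% of their change in bond order on average at the Z-alkene transition state. The E-alkene path comes to its transition state with 2.18 Å for C7-C1 and 2.05 Å for C3-C1 at the E-alkene transition state and a synchronicity of 0.93 at the E-alkene transition state; there the two breaking bonds have made 58% of their change in bond order on average at the E-alkene transition state. The transition state is central in both paths.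

A second pair of barriers stands beside the first: the barrier in electronic energy above the reactant at its lowest located minimum at B3LYP-D3(BJ)/def2-SVP in the gas phase on the Z-alkene path, 57.5 kcal/mol, is higher than that on the E-alkene path, 52.5 kcal/mol. The E-alkene path is favoured over the Z-alkene path, of the paths computed, and the barrier in electronic energy above the reactant at its lowest located minimum at ωB97M-V/def2-TZVP//B3LYP-D3(BJ)/def2-SVP in the gas phase of the E-alkene path lies 5.4 kcal/mol below that of the Z-alkene path. The separate products come next: the reaction energy in electronic energy between the separate, relaxed molecules of the two sides at ωB97M-V/def2-TZVP//B3LYP-D3(BJ)/def2-SVP in the gas phase on the E-alkene path, 24.3 kcal/mol, is lower than that on the Z-alkene path, 26.8 kcal/mol.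

Now set the two transition states side by side, one bond at a time. C7-C1 at the Z-alkene transition state, 2.13 Å, is shorter than that bond at the E-alkene transition state, 2.18 Å. C3-C1 at the Z-alkene transition state, 2.16 Å, is longer than that bond at the E-alkene transition state, 2.05 Å. Taking each transition state as a whole, the synchronicity at the E-alkene transition state, 0.93, is smaller than that at the Z-alkene transition state, 1.00. The mean share of their change in bond order that the two breaking bonds have made at the Z-alkene transition state, 60%, and that at the E-alkene transition state, 58%, are about the same.

Does the barrier go along with the C3-C1 distance at the transition state?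

In this pair the lower barrier in electronic energy above the reactant at its lowest located minimum at ωB97M-V/def2-TZVP//B3LYP-D3(BJ)/def2-SVP in the gas phase goes with the shorter C3-C1 distance at the transition state.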